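Take the reaction as you see it drawn, and look at what sits on and next to the reacting atoms: `C[C:5](=[CH2:2])/[CH:4]=[CH:6]/Cl.N#C[C:3]#[CH:7]>>C[C:5]1=[CH:4][C@H:6](Cl)[C:3](C#N)=[CH:7][CH2:2]1`. As drawn, from left to right, this step is a Diels-Alder reaction with an alkyne as the dienophile.

What is the diene here? It is the chain of four carbons C2, C5, C4 and C6, with double bonds at C2-C5 and C4-C6 and a single bond at C5-C4 between them. Look at its two ends. C2 is a methylene end with two hydrogens. C6 carries one hydrogen and a chlorine atom, and the chlorine is drawn trans to C5 across the C4-C6 double bond. On the inner carbons, C5 bears a methyl group and C4 bears one hydrogen. The methyl group therefore stands next to the methylene end, and C4 stands next to the carbon with the chlorine.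

And the alkyne? It offers two carbons, C3 and C7, joined by a triple bond. C3 carries the cyano group and C7 carries one hydrogen.

Which atom meets which? The labels tell you. Two bonds form, C2-C7 and C6-C3, so the methylene end binds the alkyne carbon with the hydrogen, and the carbon with the chlorine binds the carbon with the cyano group.

What becomes of the bonds already there? C2-C5 drops to a single bond, C4-C6 drops to a single bond, and C5-C4 rises to a double bond. C7-C3, a triple bond in the alkyne, is a double bond in the product.

What do you hold at the end? A new ring of six carbons, with nothing lost from either molecule. C6 is now a stereocentre bearing the chlorine and one hydrogen, and C2 is a ring methylene.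

In this class two molecules meet at the saddle point; level, geometries and harmonic frequencies: B3LYP-D3(BJ)/def2-SVP; ideal gases, 298.15 K, 1 atm each; barriers count from the separated molecules. The Gibbs free energy of activation is the electronic barrier plus the changes in zero-point energy and thermal enthalpy, plus the entropy term, which is minus the temperature times the change in entropy. A correction of +11.3 kcal/mol leads from 12.4 kcal/mol in electronic energy to 23.7 kcal/mol in free energy. Two molecules become one unit at the saddle point, so free motion turns into vibration: the entropy term alone comes to +11.2 kcal/mol. In the 78 reactions counted for this class the median correction is +12.2 kcal/mol, four in five from +11.3 kcal/mol to +12.6 kcal/mol; here it lies at the lower end of that range. Adding 12.2 kcal/mol to the electronic barrier of each of these reactions gave the one in free energy to within 0.9 kcal/mol in at least four cases in five: the margin to keep. Here: 24.6 kcal/mol by the sum, 23.7 kcal/mol by the calculation: 0.9 kcal/mol apart, inside the margin. With the geometries unchanged, a better level, ωB97M-V/def2-TZVP, gives this step an electronic barrier of 20.5 kcal/mol.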